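Both reactions start from the same dipole, the nitrile sulfide `[S-:1][N+:9]#[C:2]c1ccc(Cl)cc1`, whose end atoms are C2, bearing the chlorophenyl ring, and S1. Its partner is a terminal alkyne: `[CH:3]#[C:6]C` in the methyl member and `[CH:3]#[C:6]c1ccco1` in the 2-furyl member. The one thing that differs is the group on C6, the inner alkyne carbon. C3, the other alkyne carbon, carries hydrogen in both. C2-C6 forms at the carbon with the group, and S1-C3 forms at the other end of the alkyne. The varied group thus sits directly on an atom that gains a bond. Both members close to an isothiazole ring, as in `Cc1csnc1-c1ccc(Cl)cc1`.

What should that swap do to the barrier? The forecaster reasoned that the dipole's highest occupied orbital and the alkyne's lowest unoccupied orbital would control the interaction. It expected a 2-furyl group to conjugate with the triple bond and lower that alkyne orbital. It thought the methyl group would do none of this. The forecaster concluded that the 2-furyl member would have the lower barrier and put a figure on the gap.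

The level is ωB97M-V/def2-TZVP//B3LYP-D3(BJ)/def2-SVP in the gas phase and the energies are given in electronic energy, unless something else is named; a barrier is counted from the separated molecules. The blind forecast that the 2-furyl member would have the lower barrier holds: the barrier in electronic energy above the separated molecules at ωB97M-V/def2-TZVP//B3LYP-D3(BJ)/def2-SVP in the gas phase for the 2-furyl member, 8.8 kcal/mol, is lower than that for the methyl member, 13.3 kcal/mol. On the size of the difference, the blind forecast of 2.5 kcal/mol for the gap by which the 2-furyl member would lie below the other, both barriers taken in electronic energy above the separated molecules at ωB97M-V/def2-TZVP//B3LYP-D3(BJ)/def2-SVP in the gas phase, came out 2.0 kcal/mol too small, which counts as a hit. In the calculation, the barrier in electronic energy above the separated molecules at ωB97M-V/def2-TZVP//B3LYP-D3(BJ)/def2-SVP in the gas phase of the 2-furyl member lies 4.5 kcal/mol below that of the methyl member.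

Now the transition states, one bond at a time. The varied group stands on C6, the carbon that takes the new bond to C2. Here C2-C6 at the transition state of the 2-furyl member, 2.39 Å, is longer than that bond at the transition state of the methyl member, 2.32 Å.

What of the bond at the alkyne's other end, where S1 meets C3? S1-C3 at the transition state of the 2-furyl member, 2.53 Å, is shorter than that bond at the transition state of the methyl member, 2.65 Å.

How far has each bond come by this point? Bond orders are Wiberg bond orders in the IAO basis, at B3LYP-D3(BJ)/def2-SVP. For the methyl member, at the transition state of the methyl member, S1-C3 and C2-C6 are about equally far along. Across the pair, the two members are about the same in the share of its change in bond order that C2-C6 has made and the share of its change in bond order that S1-C3 has made, all at the transition state. As for the place of the saddle point on the path, the transition state is early in both members.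

Where does the step end? In each member the dipole and the alkyne finish as one closed ring. The reaction energy in electronic energy between the separate, relaxed molecules of the two sides at ωB97M-V/def2-TZVP//B3LYP-D3(BJ)/def2-SVP in the gas phase for the 2-furyl member, -87.4 kcal/mol, is lower than that for the methyl member, -84.4 kcal/mol.

Which of the two forming bonds goes along with the barrier in this pair?

In this pair the lower barrier in electronic energy above the separated molecules at ωB97M-V/def2-TZVP//B3LYP-D3(BJ)/def2-SVP in the gas phase goes with the shorter S1-C3 distance at the transition state.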